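I start with the drawing: `CC/[CH:9]=[N+:6](/C)[O-:1].COC(=O)O[CH:5]=[CH2:3]>>CC[C@@H:9]1[N:6](C)[O:1][CH2:3][C@@H:5]1OC(=O)OC`. C9 carries an ethyl group and one hydrogen. N6 carries a methyl group and the formal positive charge. O1 is bonded to N6 and carries the formal negative charge. On the other molecule, C5 bears an oxygen of the methoxycarbonyloxy group. C3 is a bare methylene end.

The step drawn here, read from left to right, is a 1,3-dipolar cycloaddition of a nitrone to an alkene.

I commit to the connections. C9-C5 is a new bond. O1-C3 is a new bond. C5-C3 drops to a single bond, and C9-N6 drops to a single bond too. The product ring has five atoms: C9, N6, O1, C3 and C5. The path I follow is the exo one.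

Now the height of the climb. The forecaster reasoned that the carbonyl would pull on the oxygen at C5. It thought that oxygen would give less than a plain ether oxygen. The forecaster expected the alkene to be only mildly rich in electrons. It expected only a partial match with the nitrone. It also expected some loss of the nitrone's conjugation on the way up. For the whole step, the forecaster reasoned that two new sigma bonds would replace two pi bonds. It judged that the step would be clearly exothermic but not extreme.

I need an energy now. What follows is electronic energy at ωB97M-V/def2-TZVP on geometries from B3LYP-D3(BJ)/def2-SVP in the gas phase, with each barrier counted from the separated molecules, wherever nothing else is named. The saddle point stands at a barrier of 16.3 kcal/mol above the separated molecules, in electronic energy at ωB97M-V/def2-TZVP//B3LYP-D3(BJ)/def2-SVP in the gas phase. The blind forecast of 15.0 kcal/mol for the barrier in electronic energy above the separated molecules at ωB97M-V/def2-TZVP//B3LYP-D3(BJ)/def2-SVP in the gas phase was 1.3 kcal/mol too low, which counts as a hit.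

Next I keep the geometries and change only the level. With the saddle point and the minima on both sides kept as optimised at B3LYP-D3(BJ)/def2-SVP, the barrier in electronic energy above the separated molecules in the gas phase comes to 11.2 kcal/mol at B3LYP-D3(BJ)/def2-SVP, 19.7 kcal/mol at B3LYP/6-31G(d), 10.6 kcal/mol at B3LYP-D3(BJ)/6-31G(d), 14.9 kcal/mol at M06-2X/6-311+G(d,p) and 16.3 kcal/mol at ωB97M-V/def2-TZVP.

I take the shifts one at a time. With B3LYP-D3(BJ)/def2-SVP as the reference, B3LYP/6-31G(d)//B3LYP-D3(BJ)/def2-SVP gives a barrier, counted from the separated molecules, that is 8.5 kcal/mol higher, in electronic energy in the gas phase. Then with B3LYP-D3(BJ)/def2-SVP as the reference, B3LYP-D3(BJ)/6-31G(d)//B3LYP-D3(BJ)/def2-SVP moves the barrier, counted from the separated molecules, by no more than 0.6 kcal/mol, in electronic energy in the gas phase: the two values count as about the same. And with B3LYP-D3(BJ)/def2-SVP as the reference, M06-2X/6-311+G(d,p)//B3LYP-D3(BJ)/def2-SVP gives a barrier, counted from the separated molecules, that is 3.7 kcal/mol higher, in electronic energy in the gas phase.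

Where does the step lead? The path ends at a reaction energy that comes to -26.0 kcal/mol between the minima at the two ends of the path, in electronic energy at ωB97M-V/def2-TZVP//B3LYP-D3(BJ)/def2-SVP in the gas phase. The geometry's own level gives a reaction energy that comes to -20.0 kcal/mol between the minima at the two ends of the path, in electronic energy at B3LYP-D3(BJ)/def2-SVP in the gas phase. I also get a reaction energy that comes to -31.3 kcal/mol between the separate, relaxed molecules of the two sides, in electronic energy at ωB97M-V/def2-TZVP//B3LYP-D3(BJ)/def2-SVP in the gas phase. The blind forecast of -30.0 kcal/mol for the reaction energy in electronic energy between the separate, relaxed molecules of the two sides at ωB97M-V/def2-TZVP//B3LYP-D3(BJ)/def2-SVP in the gas phase was 1.3 kcal/mol too high, which counts as a hit.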